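What the drawing shows, for later me: `[CH2:5]=[N+:9]=[N-:8].CCOC(=O)[C:3]1=[CH:4]CCCC1>>CCOC(=O)[C@:3]12CCCC[C@H:4]1[CH2:5][N:9]=[N:8]2`. The ethoxycarbonyl group sits right on C3, a ring carbon of the C4-C3 double bond, with its carbonyl carbon bonded straight to C3. C4 carries no group. The other member swaps that alkene for `CC(=O)OC[C:3]1=[CH:4]CCCC1`: the ring stays, a methylene carbon is now bonded to C3, and the ester oxygen hangs on that methylene. The dipole `[CH2:5]=[N+:9]=[N-:8]` is the partner in both members. So the change stands on an atom that gains a bond. Two bonds form, C5-C4 and N8-C3, closing a ring of five atoms. C4-C3 drops to a single bond, and C5-N9 drops to a single bond as well.

The forecaster reasoned that the ester group on C3 would pull electron density out of the double bond and make C4 a good site for C5. It expected that group to stabilize the partial charge at C3 as well. The forecaster thought the methylene carbon in the acetoxymethyl member would insulate the ester group from the double bond. The forecaster judged that alkene a poor partner for a nucleophilic dipole. It expected the ethoxycarbonyl member to have the lower barrier, and it guessed how wide the gap would be.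

The level is ωB97M-V/def2-TZVP//B3LYP-D3(BJ)/def2-SVP in the gas phase, the energies are given in electronic energy and a barrier is counted from the separated molecules, unless something else is named. Turning to the two barriers: the blind forecast that the ethoxycarbonyl member would have the lower barrier holds: the barrier in electronic energy above the separated molecules at ωB97M-V/def2-TZVP//B3LYP-D3(BJ)/def2-SVP in the gas phase for the acetoxymethyl member, 18.3 kcal/mol, is higher than that for the ethoxycarbonyl member, 13.8 kcal/mol. The blind forecast of 7.0 kcal/mol for the gap by which the ethoxycarbonyl member would lie below the other, both barriers taken in electronic energy above the separated molecules at ωB97M-V/def2-TZVP//B3LYP-D3(BJ)/def2-SVP in the gas phase, came out 2.5 kcal/mol too large. From one member to the other, the barrier in electronic energy above the separated molecules at ωB97M-V/def2-TZVP//B3LYP-D3(BJ)/def2-SVP in the gas phase of the ethoxycarbonyl member lies 4.5 kcal/mol below that of the acetoxymethyl member.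

Now the transition states. Bond orders are Wiberg bond orders in the IAO basis, at B3LYP-D3(BJ)/def2-SVP. The reacting atoms form a ring of five atoms in both members. The ethoxycarbonyl member has the s-cis shape there, its carbonyl oxygen on the same side of its bond to C3 as the double bond C4-C3.

Start at the atom that carries the change. N8-C3 forms at C3. The two members are about the same in the mean share of their change in bond order that the two forming bonds have made and the share of its change in bond order that N8-C3 has made, all at the transition state.

Next door is C4, the ring carbon bonded to C3, where C5-C4 forms. C5-C4 has made 38% of its change in bond order at the transition state of the acetoxymethyl member, and C5-C4 has made 43% of its change in bond order at the transition state of the ethoxycarbonyl member. Inside the ethoxycarbonyl member, at the transition state of the ethoxycarbonyl member, C5-C4 is further along than N8-C3.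

How evenly do the two new bonds form? The synchronicity at the transition state of the acetoxymethyl member, 0.84, is larger than that at the transition state of the ethoxycarbonyl member, 0.70.

Where on the path do these saddle points stand? The transition state is early in both members.

And where does the step end? The reaction energy in electronic energy between the separate, relaxed molecules of the two sides at ωB97M-V/def2-TZVP//B3LYP-D3(BJ)/def2-SVP in the gas phase for the ethoxycarbonyl member, -34.2 kcal/mol, is higher than that for the acetoxymethyl member, -37.5 kcal/mol.

One last pair of barriers, for comparison with the pair above: the barrier in electronic energy above the separated molecules at B3LYP-D3(BJ)/def2-SVP in the gas phase for the ethoxycarbonyl member, 9.9 kcal/mol, is lower than that for the acetoxymethyl member, 13.9 kcal/mol.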